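The bonds to make and break can be read, label by label, from the drawing: `Cl[C:2](COC/[CH:3]=[CH:5]/[CH:7]=[CH2:4])=[CH2:9]>>Cl[C@@:2]12COC[C@H:3]1[CH:5]=[CH:7][CH2:4][CH2:9]2`. The step drawn here, read from left to right, is an intramolecular Diels-Alder reaction. Two bonds form, C4-C9 and C3-C2. Four others change order, and none breaks.

The reactant is a single open chain, an ether with one oxygen in its middle. On one side of that oxygen, a methylene leads to a four-carbon diene: C3 is double-bonded to C5, C5 is single-bonded to C7, and C7 is double-bonded to C4, the terminal methylene carbon. On the other side, a second methylene leads to C2, which carries a chlorine atom and a double bond to C9, another terminal methylene carbon. The methylene, the oxygen and the second methylene make up a three-atom tether between C3 and C2, and both reacting units belong to the same molecule.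

At the reacting atoms, C4 and C9 each carry two hydrogens and nothing else. C5 and C7 each carry one hydrogen. C3 carries one hydrogen and the tether, while C2 carries the chlorine and the tether, with no hydrogen.

C4-C9 joins the two terminal carbons, and C3-C2 joins the two carbons that carry the tether. C7-C5 rises to a double bond. C4-C7 drops to a single bond, C5-C3 drops to a single bond, and C9-C2 drops to a single bond.

The product is a fused bicycle with two new rings sharing C3-C2: a six-membered carbocycle with its one double bond at C7-C5, and a five-membered ring that holds the oxygen. C2 now bears the chlorine and three carbons, and C3 bears its hydrogen and three carbons.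

On geometries from B3LYP-D3(BJ)/def2-SVP throughout: electronic energies in the gas phase, with barriers from the reactant at its lowest located minimum. The barrier of this step: 22.5 kcal/mol at B3LYP-D3(BJ)/def2-SVP; 27.2 kcal/mol at ωB97M-V/def2-TZVP; the move, +4.7 kcal/mol. That move has a median of +5.0 kcal/mol in its class (329 steps computed alike) and runs from +4.1 kcal/mol to +6.1 kcal/mol in eight of ten: this step lies inside that span. A next step of this class computed alike: its barrier at B3LYP-D3(BJ)/def2-SVP plus the class's median, give or take 1.1 kcal/mol, is what to expect at ωB97M-V/def2-TZVP: it held in eight of ten or more of these steps. On this step itself 22.5 kcal/mol with the median added gives 27.5 kcal/mol, 0.3 kcal/mol from the 27.2 kcal/mol at ωB97M-V/def2-TZVP: within that allowance.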